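Let us start with what sits on the reacting atoms, taking the 4-fluorophenyl member as drawn: `C/[N+:6]([CH2-:8])=[CH:5]\c1ccc(F)cc1.CS[C:1]#[CH:4]>>CS[C:1]1=[CH:4][CH2:8][N:6](C)[C@@H:5]1c1ccc(F)cc1`. In the nitrogen compound, `[CH2-:8]/[N+:6](C)=[CH:5]/c1ccc(F)cc1`, N6 carries a methyl group and stands between the methylene end C8 and the carbon C5. C5 bears the 4-fluorophenyl ring and one hydrogen. The alkyne, `[CH:4]#[C:1]SC`, has a methylthio group on C1 and a hydrogen on C4. Two bonds form, C5-C1 and C8-C4, and a ring of five atoms closes.

Now we make our one change. The acetyl member has an acetyl group on C5 in place of the ring: `[CH2-]/[N+](C)=C/C(C)=O`. The change therefore sits directly on an atom that forms a new bond, and the alkyne stays as it was.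

What could one say from the drawings alone? The forecaster reasoned that the sulfur would push density toward C4. It reasoned that C4 would bond to C8 as the nucleophilic end and that the nitrogen compound would act as the electron acceptor. The forecaster expected the acetyl group to pull density out of that partner and to make C8 a strong site for the attack. The forecaster thought that the 4-fluorophenyl ring would be a weaker acceptor and that its interaction with the alkyne would be poorer. The forecaster judged that the acetyl partner would need extra distortion to reach the cycloaddition geometry. The forecaster concluded that the acetyl member would have the lower barrier and put a figure on the gap.

The setting, unless another is named: electronic energy, ωB97M-V/def2-TZVP//B3LYP-D3(BJ)/def2-SVP, the gas phase; a barrier is measured from the separated molecules. Concerning the order of the two members, the blind forecast that the acetyl member would have the lower barrier does not hold: the barrier in electronic energy above the separated molecules at ωB97M-V/def2-TZVP//B3LYP-D3(BJ)/def2-SVP in the gas phase for the 4-fluorophenyl member, -4.3 kcal/mol, is lower than that for the acetyl member, 1.7 kcal/mol. The blind forecast of 2.5 kcal/mol for the gap by which the acetyl member would lie below the other, both barriers taken in electronic energy above the separated molecules at ωB97M-V/def2-TZVP//B3LYP-D3(BJ)/def2-SVP in the gas phase, came out 8.5 kcal/mol too large. In the calculation, the barrier in electronic energy above the separated molecules at ωB97M-V/def2-TZVP//B3LYP-D3(BJ)/def2-SVP in the gas phase of the 4-fluorophenyl member lies 6.0 kcal/mol below that of the acetyl member. Beside that we can write a second comparison on the board: the barrier in electronic energy above the separated molecules at B3LYP-D3(BJ)/def2-SVP in the gas phase for the acetyl member, -2.0 kcal/mol, is higher than that for the 4-fluorophenyl member, -6.4 kcal/mol.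

Now we turn to the two transition states. The bond orders are of Wiberg's kind, in the IAO basis and the charges are IAO charges, at B3LYP-D3(BJ)/def2-SVP. How far have the new bonds come? The transition state is early in both members. Side by side, the mean share of their change in bond order that the two forming bonds have made at the transition state of the acetyl member, 20%, is larger than that at the transition state of the 4-fluorophenyl member, 13%.

The changed group stands on C5. We write down the charge on that atom for each member next. The charge on C5 at the transition state of the acetyl member, -0.19 e, is more negative than that at the transition state of the 4-fluorophenyl member, -0.15 e. Then the alkyne carbons and the balance of the two bonds: the two members are about the same in the charge on C1, the charge on C4 and the synchronicity, all at the transition state.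

Let us go to the other end of the path, the ring as drawn in `CSC1=CCN(C)[C@@H]1c1ccc(F)cc1` and in its acetyl counterpart `CSC1=CCN(C)[C@@H]1C(C)=O`. The reaction energy in electronic energy between the separate, relaxed molecules of the two sides at ωB97M-V/def2-TZVP//B3LYP-D3(BJ)/def2-SVP in the gas phase for the 4-fluorophenyl member, -90.3 kcal/mol, is lower than that for the acetyl member, -76.9 kcal/mol.

One atom is left on our board, the methylene end. At C8 the computed structures give this contrast: the charge on C8 at the transition state of the 4-fluorophenyl member, -0.29 e, is more negative than that at the transition state of the acetyl member, -0.21 e. Does the charge on C8 at the transition state go along with the barrier here?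

In this pair the lower barrier in electronic energy above the separated molecules at ωB97M-V/def2-TZVP//B3LYP-D3(BJ)/def2-SVP in the gas phase goes with the more negative charge on C8 at the transition state.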